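Here is the step on the board: `[O-:2][c:1]1c([N+]([O-])=O)cccc1CNc1cc(C#C)ccc1.[CH2:8]([Br:5])C=C>>C(Nc1cccc(c1)C#C)c1[c:1](c(ccc1)[N+](=O)[O-])[O:2][CH2:8]C=C.[Br-:5]`. The forecaster thought that O2 would attack C8 from the back, while bromide would leave from the opposite side. What would that attack cost you? The forecaster reasoned that the long-range attraction between the two partners would leave the barrier unreduced, and that the full central barrier would have to be climbed. How good an attacker should O2 be? The forecaster judged O2 a weak nucleophile because its charge should be spread into the ring and the nitro group. And what might help? The double bond beside C8 should stabilise the transition state, and bromide should be a good leaving group. From this balance the forecaster inferred a value for the barrier.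

What about the two bonds at the transition state? The forecaster reasoned that a weak nucleophile would need close approach, so O2-C8 should be well developed there. That bond should stay longer than the one in the product. C8-Br5 should be stretched from its normal length.

Now to the calculation. As drawn, the step is a halide displacement at carbon by an aryloxide. The neural network potential OrbMol v2 produced the coordinates and energies. Barriers count from the partners' complex, as gas-phase free energy (low modes after Grimme, 1 atm and 298 K), if nothing else is said.

How high is the climb, then? The calculation arrives at a 19.1 kcal/mol barrier. The blind guess of 19.0 kcal/mol for the barrier came out 0.1 kcal/mol too low. The barrier is that of one starting conformer.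

Now look at the transition state itself. GFN2-xTB gave the Wiberg bond orders and the charges. There you read O2-C8 with a bond order of 0.40 at the saddle point beside C8-Br5 with a bond order of 0.33. The link from the oxygen to the ring appears as well, with C1-O2 with a bond order of 1.29. And what about charge? The substrate has given up charge at the transition state, and the allyl bromide has taken up charge at the saddle point.

What do the distances say? Take the forming bond, where you read an O2-C8 distance of 1.46 Å in the path's last minimum and an O2-C8 distance of 1.92 Å at the transition state. The guess of 1.98 Å for O2-C8 ended up 0.06 Å too long. Now the breaking bond, with C8-Br5 of length 1.98 Å at the reactant end of the path and a C8-Br5 distance of 2.67 Å in the transition structure. The guess of 2.42 Å for C8-Br5 turned out 0.25 Å too short. The potential was fitted to ωB97M-V/def2-TZVPD.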